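A: Start with `COCC(C)=O`, or with labels `CO[CH2:9][C:2](=[O:7])[CH3:5]`. The carbonyl carbon C2 carries O7 and sits between two carbons. C5 is a plain methyl carbon, and H5 is one of its hydrogens. C9 is a methylene carbon that bears the methoxy group, and H9 is one of its hydrogens.

B: And the products are `C=C1O[C@@H]1OC` and `[H][H]`. What has to happen to the bonds?

A: C5-H5 breaks and C9-H9 breaks. H9-H5 forms, which gives dihydrogen. C9-O7 forms, so a three-membered ring of C9, O7 and C2 closes. C2-O7 drops to a single bond, and C2-C5 rises to a double bond outside the ring. The reacting atoms make a ring of six in the transition state.

B: What would one expect from the structures alone?

A: The forecaster reasoned that two carbon-hydrogen bonds are traded for one bond between hydrogens, and it reasoned that the carbonyl pi bond is traded for a carbon-carbon pi bond and a small-ring single bond. The forecaster concluded that the product should lie high above the reactant. The forecaster inferred that the transition state should therefore be late. It thought the two hydrogens, held on carbons separated by C2, would meet with poor overlap, so a very large barrier was expected.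

B: And the sequence?

A: The forecaster expected the hydrogen pairing to drive the process. The carbon-hydrogen bonds should stretch and dihydrogen should form, and the oxygen was expected to close onto the methoxy-bearing carbon afterwards. The forecaster pictured a path in two stages through one transition state.

B: Then conventions, before any number.

A: For the energies, the level is B3LYP-D3(BJ)/def2-SVP in the gas phase and the energies are given in electronic energy, unless something else is named; a barrier is counted from the minimum at the reactant end of the path. For the bonds, by bond order is meant the Wiberg bond order in the IAO basis, by charge the IAO charge.

B: Where do the four bonds stand at the start of the stretch?

A: The calculation gives a point there: at 1% of the stretch of the path in which the bonds change the electronic energy at B3LYP-D3(BJ)/def2-SVP in the gas phase is 51.9 kcal/mol above the minimum at the reactant end of the path, with H9-H5 at 1.45 Å (bond order 0.05), C9-O7 at 2.28 Å (0.06), C9-H9 at 1.26 Å (0.86), C5-H5 at 1.30 Å (0.82).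

B: Which of them reach the midpoint of their change, and where?

A: For the methyl hydrogen, C5-H5 reaches half of its change at 15% of the stretch of the path in which the bonds change, and for its partner, C9-H9 reaches half of its change at 17% of that stretch. For dihydrogen, H9-H5 reaches half of its change at 20% of that stretch. Along the path C5-H5 and C9-H9 change together, and along the path C9-H9 and H9-H5 change together.

B: And the ring closure?

A: The calculation finds that C9-O7 reaches half of its change at 51% of the stretch of the path in which the bonds change. On the sequence: the blind forecast that H9-H5 would change before C9-O7 along the path holds: along the path H9-H5 changes before C9-O7.

B: Where does the top of the path fall among these?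

A: In the calculation the transition state comes at 25% of the stretch of the path in which the bonds change. There at the transition state, C9-O7 is less advanced than H9-H5, and C5-H5 and C9-H9 are about equally far along at the transition state. On its position: the blind forecast that the transition state would be late does not hold: judged by how far the bond changes have come, the transition state is central.

B: How high is it?

A: The calculation gives a barrier of 101.3 kcal/mol in electronic energy above the minimum at the reactant end of the path at B3LYP-D3(BJ)/def2-SVP in the gas phase. With single-point energies on the same geometries it gives a barrier of 107.5 kcal/mol in electronic energy above the minimum at the reactant end of the path at ωB97M-V/def2-TZVP//B3LYP-D3(BJ)/def2-SVP in the gas phase. On the height: the blind forecast of 95.0 kcal/mol for the barrier in electronic energy above the minimum at the reactant end of the path at B3LYP-D3(BJ)/def2-SVP in the gas phase came out 6.3 kcal/mol too low.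

B: Does the gap between the hydrogens and the oxygen split the path?

A: On the shape: the blind forecast that the path would run in two stages does not hold: the path has a single stage.

B: Then look at the far end, at the ring bond and at dihydrogen.

A: The calculation places a point there: at 99% of the stretch of the path in which the bonds change the electronic energy at B3LYP-D3(BJ)/def2-SVP in the gas phase is 71.8 kcal/mol above the minimum at the reactant end of the path, with H9-H5 at 0.76 Å (bond order 0.99), C9-O7 at 1.72 Å (0.68), C9-H9 at 3.05 Å (0.00), C5-H5 at 2.83 Å (0.00).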